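`N#CC[C:4]1(CC#N)[CH2:3][C:1](=O)[CH2:7]1`

Take the drawing first, and ask what sits on each ring atom. The ring is a cyclobutanone with four carbons: C1, C3, C4 and C7. C1 carries the carbonyl oxygen. C3 and C7 are plain methylene carbons, and each of them is bonded to both C1 and C4. What is on C4? Two cyanomethyl groups, so that carbon has no hydrogen at all. Written out, the step is `N#CC[C:4]1(CC#N)[CH2:3][C:1](=O)[CH2:7]1>>N#CC[C:4](CC#N)=[CH2:7].O=[C:1]=[CH2:3]`.

As drawn, from left to right, this step is a [2+2] cycloreversion of a cyclobutanone to a ketene and an alkene.

What has to happen to the ring? C3-C4 breaks and C7-C1 breaks. C4-C7 rises to a double bond, which gives the alkene, with both cyanomethyl groups still on C4. C3-C1 rises to a double bond, which gives the ketene. The saddle point and the minima on both sides were optimised at B3LYP-D3(BJ)/def2-SVP, and every other level you meet today is a single point on those structures. So what should you ask? How high is the barrier at the geometry's own level? What do the other levels give for the same saddle point?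

Energies are given in electronic energy at B3LYP-D3(BJ)/def2-SVP in the gas phase and a barrier is counted from the reactant at its lowest located minimum, unless something else is named. You start from a barrier of 49.5 kcal/mol above the reactant at its lowest located minimum, in electronic energy at B3LYP-D3(BJ)/def2-SVP in the gas phase. Now for the single points. The second level brings a barrier of 55.0 kcal/mol above the reactant at its lowest located minimum, in electronic energy at PBE0-D3(BJ)/def2-SVP//B3LYP-D3(BJ)/def2-SVP in the gas phase. Swap the basis set and you have a barrier of 52.5 kcal/mol above the reactant at its lowest located minimum, in electronic energy at PBE0-D3(BJ)/def2-TZVP//B3LYP-D3(BJ)/def2-SVP in the gas phase. The fourth level brings a barrier of 59.5 kcal/mol above the reactant at its lowest located minimum, in electronic energy at ωB97X-D/def2-SVP//B3LYP-D3(BJ)/def2-SVP in the gas phase. And the fifth? It comes to a barrier of 57.7 kcal/mol above the reactant at its lowest located minimum, in electronic energy at M06-2X/6-31G(d)//B3LYP-D3(BJ)/def2-SVP in the gas phase.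

What about the far end of the step, the alkene and the ketene as separate molecules? Again you start at home, with a reaction energy of 27.4 kcal/mol between the separate, relaxed molecules of the two sides, in electronic energy at B3LYP-D3(BJ)/def2-SVP in the gas phase. Keep the same order of levels and you meet a reaction energy of 36.1 kcal/mol between the separate, relaxed molecules of the two sides, in electronic energy at PBE0-D3(BJ)/def2-SVP//B3LYP-D3(BJ)/def2-SVP in the gas phase, then a reaction energy of 30.6 kcal/mol between the separate, relaxed molecules of the two sides, in electronic energy at PBE0-D3(BJ)/def2-TZVP//B3LYP-D3(BJ)/def2-SVP in the gas phase. After those stand a reaction energy of 34.0 kcal/mol between the separate, relaxed molecules of the two sides, in electronic energy at ωB97X-D/def2-SVP//B3LYP-D3(BJ)/def2-SVP in the gas phase and a reaction energy of 31.8 kcal/mol between the separate, relaxed molecules of the two sides, in electronic energy at M06-2X/6-31G(d)//B3LYP-D3(BJ)/def2-SVP in the gas phase.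

Now go back to the barrier and set each single point beside the geometry's own level. How far apart do they lie? Take the levels in the same order as before. Going from B3LYP-D3(BJ)/def2-SVP to PBE0-D3(BJ)/def2-SVP//B3LYP-D3(BJ)/def2-SVP, in electronic energy in the gas phase, raises the barrier, counted from the reactant at its lowest located minimum, by 5.5 kcal/mol. With the other basis set, going from B3LYP-D3(BJ)/def2-SVP to PBE0-D3(BJ)/def2-TZVP//B3LYP-D3(BJ)/def2-SVP, in electronic energy in the gas phase, raises the barrier, counted from the reactant at its lowest located minimum, by 3.0 kcal/mol. Next, going from B3LYP-D3(BJ)/def2-SVP to ωB97X-D/def2-SVP//B3LYP-D3(BJ)/def2-SVP, in electronic energy in the gas phase, raises the barrier, counted from the reactant at its lowest located minimum, by 10.0 kcal/mol. Finally, going from B3LYP-D3(BJ)/def2-SVP to M06-2X/6-31G(d)//B3LYP-D3(BJ)/def2-SVP, in electronic energy in the gas phase, raises the barrier, counted from the reactant at its lowest located minimum, by 8.2 kcal/mol.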